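Reading `CC[C@H]1[C@H](C=O)[C@H:4]2[CH:3]=[CH:1][C@@H:6]1[C:8](=O)[O:5]2>>O=[C:8]=[O:5].CC[C@H]1[C@H](C=O)[CH:4]=[CH:3][CH:1]=[CH:6]1` from the left: C4 and C6 are the bridgehead carbons of the reactant, each with one hydrogen. C4 carries the ring oxygen O5 and stands next to the ring carbon with the formyl group; C6 carries the lactone carbonyl carbon C8 and stands next to the ring carbon with the ethyl group. The step drawn here, read from left to right, is a retro-Diels-Alder loss of carbon dioxide from the bicyclic adduct of a 2-pyrone and an alkene. Three two-atom bridges link C4 and C6: the alkene C1-C3, the lactone unit O5-C8, and the two saturated carbons that carry the ethyl and formyl groups. C6-C8 breaks and C4-O5 breaks, which takes out the whole lactone bridge. O5-C8 rises to a double bond, and C8 departs with its two oxygens as carbon dioxide, `O=C=O`. In the carbocycle, C3-C4 rises to a double bond, C6-C1 rises to a double bond, and C1-C3 drops to a single bond. The product diene `CC[C@@H]1C=CC=C[C@H]1C=O` is a cyclohexadiene, a six-membered ring with the ethyl and formyl groups on its two neighbouring saturated carbons. The barriers told here are electronic energies, all at B3LYP-D3(BJ)/def2-SVP; no structure was relaxed in a solvent model: each such model acts on the gas-phase geometries as they are; as its zero a barrier has the reactant at its lowest located minimum. From the gas phase to a conductor-like polarizable continuum model of toluene this step's barrier goes from 31.6 kcal/mol to 30.4 kcal/mol: a change of -1.2 kcal/mol. Among the steps counted for the class, 400 in all, this change of medium moves the barrier by -0.9 kcal/mol in the median; -1.2 kcal/mol to -0.3 kcal/mol covers eight of ten steps; this step belongs to those counted and lies at the lower edge of that span. Where a further step of this class comes in, take 0.9 kcal/mol off its barrier in the gas phase to estimate the one in the conductor-like model of toluene, the margin being 0.6 kcal/mol (so far does the span reach from its median); the margin tells how well the one medium's barrier can stand in for the other's, nothing on the continuum model's accuracy; more than half of the median shift is margin here (0.6 kcal/mol of 0.9 kcal/mol): the direction carries to a further step, the size much less so. On the present step 31.6 kcal/mol less 0.9 kcal/mol comes out at 30.7 kcal/mol, while the conductor-like model of toluene gives 30.4 kcal/mol; the gap, 0.3 kcal/mol, lies inside the margin; had nothing been taken off, 1.2 kcal/mol would lie between the two. With the geometries unchanged, a better level, ωB97M-V/def2-TZVP, gives this step a gas-phase barrier of 38.6 kcal/mol.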